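A: Take `O=[N+]([O-])c1cccc(/[CH:4]=[CH:8]\[CH2:2][O:1][C:7]#[N:9])c1>>O=[N+]([O-])c1cccc([C@@H:4]([N:9]=[C:7]=[O:1])[CH:8]=[CH2:2])c1`. The forecaster reasoned that a single cyclic shift should carry this cyanate into the isocyanate.

B: What does the drawing fix before any reasoning starts?

A: C2 is the methylene end of the chain, bonded to O1, and O1 is bonded to C7. C7 carries N9 by a triple bond. C4, at the far end of the chain, bears the aryl ring with its nitro group. N9-C4 forms and O1-C2 breaks. C2-C8 rises to a double bond and C8-C4 drops to a single bond, while C7-O1 gains double-bond character and N9-C7 drops from a triple to a double bond.

A: The step drawn here, read from left to right, is a [3,3]-sigmatropic rearrangement of an allylic cyanate or thiocyanate to an isocyanate or isothiocyanate.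

B: What was the argument on energy?

A: The forecaster reasoned that the isocyanate group would be far more stable than the cyanate group. It expected that driving force to pull the transition state toward the reactant side. Rearrangements of this type were thought to be easy.

B: Did the substrate alter that?

A: The aryl ring on C4 should lower the climb somewhat, and the nitro group should keep that help small.

B: And the shape of the saddle point?

A: Both partial bonds should still be long in an early transition state, the forecaster thought, but that inference is mistaken: earliness in itself points to a long forming bond and a short breaking one. The forecaster reasoned that the nitrogen end of a cyanate would be a soft, weakly nucleophilic partner. The forming bond should therefore trail the breaking one.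

B: Start with the breaking bond, then.

A: The optimised structures have an O1-C2 distance of 1.48 Å at the reactant end of the path, then an O1-C2 distance of 2.04 Å at the transition state. The forecast of 1.95 Å for O1-C2 came out 0.09 Å too short, which counts as a hit.

B: The forming bond?

A: The calculation has an N9-C4 distance of 1.44 Å at the product end of the path, and the saddle point has an N9-C4 distance of 2.52 Å at the transition state. The forecast of 2.15 Å for N9-C4 came out 0.37 Å too short.

B: How far have the bonds come at that point?

A: Charges are IAO charges and bond orders are Wiberg bond orders in the IAO basis, at B3LYP-D3(BJ)/def2-SVP. The saddle point has N9-C4 with a bond order of 0.15 at the transition state and O1-C2 with a bond order of 0.34. Elsewhere in the ring stand C7-O1 with a bond order of 1.51 and N9-C7 with a bond order of 2.39, along with C2-C8 with a bond order of 1.41 and C8-C4 with a bond order of 1.51. N9-C4 has covered 15% of the way to its product bond order, and O1-C2 has covered 60% of the way to its product bond order. O1-C2 is further along than N9-C4 at the transition state. Along the path the bonds change in one stage, and along the path O1-C2 changes before N9-C4. The two forming and breaking bonds have made 38% of their change in bond order on average at the transition state. The blind forecast that the transition state would be early holds: this is an early transition state.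

B: What do the charges on the two atoms of the new bond do?

A: The calculation places -0.32 e on N9 at the reactant end of the path and -0.42 e on N9 at the transition state. At the other atom stand -0.11 e on C4 at the reactant end of the path and -0.01 e on C4 at the transition state.

B: Now the energy.

A: Unless something else is named, an energy here is an electronic energy at ωB97M-V/def2-TZVP on geometries from B3LYP-D3(BJ)/def2-SVP in the gas phase and a barrier is counted from the minimum at the reactant end of the path. The whole step comes with a reaction energy of -25.1 kcal/mol in electronic energy between the minima at the two ends of the path at ωB97M-V/def2-TZVP//B3LYP-D3(BJ)/def2-SVP in the gas phase.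

B: And how high is the climb?

A: One set of structures, the saddle point and the minima on both sides as optimised at B3LYP-D3(BJ)/def2-SVP, gives a barrier in electronic energy above the minimum at the reactant end of the path in the gas phase of 13.7 kcal/mol at B3LYP-D3(BJ)/def2-SVP, 21.4 kcal/mol at M06-2X/def2-TZVP, 18.6 kcal/mol at ωB97X-D/6-311+G(d,p), 19.1 kcal/mol at ωB97X-D/def2-TZVP and 19.1 kcal/mol at ωB97M-V/def2-TZVP. The blind forecast of 22.0 kcal/mol for the barrier in electronic energy above the minimum at the reactant end of the path at ωB97M-V/def2-TZVP//B3LYP-D3(BJ)/def2-SVP in the gas phase came out 2.9 kcal/mol too high.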